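`CC1(C)C[C@]23[C@@H]4CC[C@H]1[C@@H]2C[C:9](=[O:1])[C@H]3OC4=O.[FeH2:6]<-1<-2(<-[C-]#[O+])<-[NH:5](CC[P:2]2(C)C)CC[P:8]1(C)C`

The organic partner is a ketone built into a cage of fused rings that also holds a lactone. The carbonyl carbon C9 carries O1 and lies in a ring beside the carbon that bears the lactone ring oxygen, and a carbon with two methyl groups sits elsewhere in the cage. The drawing sets this molecule as a separate partner beside an iron complex, and the step reads: `CC1(C)C[C@]23[C@@H]4CC[C@H]1[C@@H]2C[C:9](=[O:1])[C@H]3OC4=O.[FeH2:6]<-1<-2(<-[C-]#[O+])<-[NH:5](CC[P:2]2(C)C)CC[P:8]1(C)C>>CC1(C)C[C@]23[C@@H]4CC[C@H]1[C@@H]2C[C@H:9]([O-:1])[C@H]3OC4=O.[FeH+:6]<-1<-2(<-[NH:5](CC[P:8]2(C)C)CC[P:2]1(C)C)<-[C-]#[O+]`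

The step is the shift of a hydride from a pincer complex of iron to a carbonyl group, as far as the ion pair. At the start Fe6 carries carbon monoxide and an amine pincer with two dimethylphosphino arms. Both geometries and energies were produced by a neural network potential named OrbMol v2. Around Fe6 the drawing places P2, P8, N5, the carbon of the carbonyl ligand, H6a and H6b. Two ethane bridges link N5 to P2 and to P8, and N5 also carries H5, which makes the nitrogen a secondary amine. By the drawing, C9-H6b forms, and Fe6-H6b breaks. In the drawn end, O1 stands as an oxide anion on C9, Fe6 bears a positive charge, and H6a remains on the metal.

The drawing leaves several questions open. Do the partners lie apart at the start, or together? Which spin state do the atoms occupy? How far has H6b travelled at the transition state, and does O1 already meet H5 there? Does the iron keep any hold on H6b at the end? How much energy does the passage cost, and on which side of the start does the end lie?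

The two molecules lie together as a single complex at the start. All three points were computed with paired spins, as a singlet. No bond lengths are given for the start and the end, as too few were checked. At the saddle point C9-H6b measures 1.68 Å, and Fe6-H6b is 1.64 Å at the saddle. O1···H5 is 2.00 Å in the transition state, and N5-H5 measures 1.02 Å at the saddle. O1-C9 is 1.23 Å at the saddle. At the saddle point Fe6-H6a comes to 1.55 Å, and Fe6-N5 comes to 2.08 Å in the transition structure. Fe6-P2 is 2.18 Å in the transition state, and Fe6-P8 is 2.18 Å in the transition structure. The step ends at an ion pair, in which O1 is held by H5 on N5, and the drawing omits it, but at the end H6b is still held by Fe6 as well.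

The energies of the three points complete the picture. OrbMol v2 aims to copy ωB97M-V/def2-TZVPD; a small network taught at this level on similar steps corrected its electronic energies. Zero-point energy is not part of the electronic energies, while a hydrogen moves in this step. The measure is gas-phase electronic energy, from the first minimum. The passage to the transition state costs an activation barrier of 3.9 kcal/mol. The start is one located arrangement of the partners, in one conformer, which need not be the lowest. The end lies 2.7 kcal/mol below the start, and the second minimum faces a return barrier of 6.6 kcal/mol.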